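`c1coc([C@@H:4]([CH:8]=[CH2:5])[S:7][C:3]#[N:6])c1`

One bond has to be made and one has to be broken: N6-C5 forms and S7-C4 breaks. Take nothing else on trust until the structures are on the table. The reaction as drawn is `c1coc([C@@H:4]([CH:8]=[CH2:5])[S:7][C:3]#[N:6])c1>>c1coc(/[CH:4]=[CH:8]\[CH2:5][N:6]=[C:3]=[S:7])c1`. As drawn, from left to right, this step is a [3,3]-sigmatropic rearrangement of an allylic cyanate or thiocyanate to an isocyanate or isothiocyanate.

On the left, C4 carries the furan ring, the sulfur atom S7 and a vinyl group made of C8 and C5. S7 is bonded to C3, and C3 holds N6 by a triple bond. On the right, C4 and C8 are joined by a double bond, C5 carries N6, and C3 stands between N6 and S7 with a double bond to each. So C3-S7 rises to a double bond, C4-C8 rises to a double bond, and C8-C5 drops to a single bond. At the transition state the reacting atoms form a ring of six atoms: C4, S7, C3, N6, C5 and C8. The drawing stops there; heights and timing have to come from the calculation.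

Every figure needs its terms: unless something else is named, barriers are counted from the minimum at the reactant end of the path and given in electronic energy, in the gas phase, at B3LYP-D3(BJ)/def2-SVP. For the bonds, the bond orders are of Wiberg's kind, in the IAO basis.

Start with the two bonds in question, N6-C5 and S7-C4. How far apart are N6 and C5, and how tight is the hold of S7 on C4? At 1% of the stretch of the path in which the bonds change, the electronic energy at B3LYP-D3(BJ)/def2-SVP in the gas phase is 2.8 kcal/mol above the minimum at the reactant end of the path, with N6-C5 at 3.03 Å (bond order 0.01), S7-C4 at 2.01 Å (0.78).

Which of the two bonds moves first? Along the path S7-C4 changes before N6-C5. Where along the stretch does each bond pass the middle of its change? S7-C4 has made half of its change by 33% of the stretch of the path in which the bonds change, and N6-C5 has made half of its change by 74% of that stretch.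

And the transition state, where does it lie? The transition state lies at 56% of that stretch. What do N6-C5 and S7-C4 measure at that place? At 56% of the stretch of the path in which the bonds change, the electronic energy at B3LYP-D3(BJ)/def2-SVP in the gas phase is 10.2 kcal/mol above the minimum at the reactant end of the path, with N6-C5 at 2.31 Å (bond order 0.21), S7-C4 at 2.74 Å (0.24).

How high is that saddle point? The climb comes out as a barrier of 10.2 kcal/mol at B3LYP-D3(BJ)/def2-SVP in the gas phase, in electronic energy, above the minimum at the reactant end of the path, and right beside it stands a barrier of 21.6 kcal/mol at ωB97M-V/def2-TZVP//B3LYP-D3(BJ)/def2-SVP in the gas phase, in electronic energy, above the minimum at the reactant end of the path.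

Which bond has come further at the saddle point, N6-C5 or S7-C4? At the transition state, N6-C5 is less advanced than S7-C4. And is the saddle point early or late? At the transition state the two forming and breaking bonds stand, on average, at 47% of their change in bond order; under 40% counts as early and over 60% as late, so it is central; the per cent of the stretch measures something else, the place on the way. The path runs in one stage.

Now back to S7 and C4, and to N6 and C5. What is left of S7-C4, and what has N6-C5 become, on the far side of the saddle point? At 97% of the stretch of the path in which the bonds change, the electronic energy at B3LYP-D3(BJ)/def2-SVP in the gas phase is 6.2 kcal/mol below the minimum at the reactant end of the path, with N6-C5 at 1.52 Å (bond order 0.88), S7-C4 at 3.07 Å (0.02). The path goes on beyond the point at 97% of that stretch: the energy there is still 13.2 kcal/mol above the minimum at the product end of the path. The calculation finds a -19.4 kcal/mol reaction energy at B3LYP-D3(BJ)/def2-SVP in the gas phase, in electronic energy, between the minima at the two ends of the path. On the same geometries the more reliable ωB97M-V/def2-TZVP gives this step a reaction energy of -9.7 kcal/mol.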